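`[CH2:4]=[N+:3]=[N-:8].CC(=O)O[CH:6]=[C:5](C)C`

The bonds that have to be made are C4-C5 and N8-C6, in the reaction `[CH2:4]=[N+:3]=[N-:8].CC(=O)O[CH:6]=[C:5](C)C>>CC(=O)O[C@@H:6]1[N:8]=[N:3][CH2:4][C:5]1(C)C`. As drawn, from left to right, this step is a 1,3-dipolar cycloaddition of a diazo compound to an alkene.

On the left stands diazomethane, `[CH2:4]=[N+:3]=[N-:8]`: the methylene carbon C4 is doubly bonded to N3, which carries a formal positive charge and is doubly bonded to the terminal nitrogen N8, which carries a formal negative charge. Its partner, `CC(=O)O[CH:6]=[C:5](C)C`, is an enol acetate: the ester oxygen is bonded to C6, C6 bears one hydrogen and is doubly bonded to C5, and C5 bears two methyl groups. On the right stands a single molecule, `CC(=O)O[C@@H:6]1[N:8]=[N:3][CH2:4][C:5]1(C)C`, with a five-membered ring of C6, N8, N3, C4 and C5. The new bond C4-C5 joins the methylene carbon to the carbon that bears the methyl groups. The new bond N8-C6 joins the terminal nitrogen to the carbon that bears the acetate oxygen. C4-N3 drops to a single bond, and C5-C6 drops to a single bond. The drawing loses no bond outright. N3 and N8 carry no formal charge in the product, where a double bond links them. C6 is a stereocentre there, drawn as one configuration.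

A reaction energy is the difference between the separate, relaxed molecules of the two sides; the geometries come from B3LYP-D3(BJ)/def2-SVP and stay the same at both levels; electronic energies in the gas phase are used throughout. At B3LYP/def2-SVP this step's reaction energy is -22.9 kcal/mol; at B3LYP-D3(BJ)/def2-SVP it is -30.5 kcal/mol: the reaction energy shifts by -7.6 kcal/mol. For this class (719 counted steps), the median shift is -7.8 kcal/mol, with eight of ten between -9.7 kcal/mol and -6.3 kcal/mol; this step, one of those counted, lies inside that span. As to a further step of the class, its reaction energy at B3LYP/def2-SVP less 7.8 kcal/mol stands for the one at B3LYP-D3(BJ)/def2-SVP; the margin is 1.9 kcal/mol (how far the span above reaches from its median); it is the shift's spread that the margin measures: how near either level comes to the true value is another matter. This step by the rule: -22.9 kcal/mol less 7.8 kcal/mol comes to -30.7 kcal/mol; the value computed at B3LYP-D3(BJ)/def2-SVP is -30.5 kcal/mol; the difference, 0.2 kcal/mol, is inside the margin. With the geometries unchanged, a better level, ωB97M-V/def2-TZVP, gives this step a reaction energy of -37.5 kcal/mol.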